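What does trading a chloro group for a trifluoromethyl group on one carbon of the triple bond do to the barrier of this ring closure?

The trifluoromethyl member is drawn as `Cl[C:2]([CH:8]=[C:9]=[O:5])=[O:6].FC(F)(F)[C:3]#[CH:10]>>FC(F)(F)[c:3]1[c:9](=[O:5])[cH:8][c:2](Cl)[o:6][cH:10]1`. The chloro member takes the same partner, `Cl[C:2]([CH:8]=[C:9]=[O:5])=[O:6]`, and brings `Cl[C:3]#[CH:10]` in place of `FC(F)(F)[C:3]#[CH:10]`. Nothing else differs between the two reactions.

Where does the change sit? In both reactions O6, the oxygen of the carbonyl group on C2, bonds to C10, the hydrogen-bearing end of the triple bond. C9, the carbon between C8 and O5, bonds to C3. The varied group stands on C3, an atom that gains a bond, and C10 beside it gains the other new bond. The drawn product holds a ring of six atoms.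

Three questions stand open. How far apart do the two barriers lie, and in which direction? Do the lengths of the two forming bonds differ between the members at the transition state? And what do the charges on the reacting atoms do?

Energy comes first. The level is ωB97M-V/def2-TZVP//B3LYP-D3(BJ)/def2-SVP in the gas phase and the energies are given in electronic energy, unless something else is named; a barrier is counted from the separated molecules. For this pair, the calculation has it that going from the chloro member to the trifluoromethyl member lowers the barrier in electronic energy above the separated molecules at ωB97M-V/def2-TZVP//B3LYP-D3(BJ)/def2-SVP in the gas phase by 3.6 kcal/mol, from 28.5 kcal/mol to 24.9 kcal/mol. The level used for the geometries offers its own pair of barriers: the barrier in electronic energy above the separated molecules at B3LYP-D3(BJ)/def2-SVP in the gas phase for the trifluoromethyl member, 17.8 kcal/mol, is lower than that for the chloro member, 20.8 kcal/mol.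

What do the two saddle points look like? The charges are IAO charges and the bond orders are of Wiberg's kind, in the IAO basis, at B3LYP-D3(BJ)/def2-SVP. The transition state is early in both members.

The bond to ask about now is C9-C3, the one that ends on the carbon carrying the varied group. In the optimised structures, C9-C3 at the transition state of the chloro member, 2.18 Å, is longer than that bond at the transition state of the trifluoromethyl member, 2.13 Å. Then comes O6-C10, the new bond at the neighbouring carbon. O6-C10 at the transition state of the trifluoromethyl member, 2.11 Å, is shorter than that bond at the transition state of the chloro member, 2.16 Å.

Where does the step end? Each member closes to its own drawn ring, and the energy between the two sides can be set member against member. The reaction energy in electronic energy between the separate, relaxed molecules of the two sides at ωB97M-V/def2-TZVP//B3LYP-D3(BJ)/def2-SVP in the gas phase for the chloro member, -49.8 kcal/mol, and that for the trifluoromethyl member, -50.1 kcal/mol, are about the same.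

Now the charges, atom by atom. The two members are about the same in the charge on O6, the charge on C9 and the charge on C3, all at the transition state. That leaves C10, the hydrogen-bearing carbon beside the varied group, where the charge on C10 at the transition state of the trifluoromethyl member, 0.01 e, is more positive than that at the transition state of the chloro member, -0.05 e.

Does the charge on C10 go along with the barrier in this pair?

In this pair the lower barrier in electronic energy above the separated molecules at ωB97M-V/def2-TZVP//B3LYP-D3(BJ)/def2-SVP in the gas phase goes with the more positive charge on C10 at the transition state.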